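We begin at the bonds, with the step on the board: `[Rh+2:4]<-1<-2<-3<-4([O:1]C(C(C)(C)C)=[O:2])(<-[cH]5[cH]4[cH-]3[cH]2[cH]15)<-[n:6]1c(c2c(cccc2)c(=O)n1CCCC)-c1cncc[cH:5]1>>[Rh+2:4]<-1<-2<-3<-45(<-[n:6]6c(-c7cncc[c:5]75)c5c(cccc5)c(n6CCCC)=O)(<-[O:1]=C(C(C)(C)C)[OH:2])<-[cH]5[cH-]4[cH]1[cH]3[cH]52`

In the drawing Rh4-C5 and H5-O2 form while C5-H5 breaks. Arrows in the drawing mark ligand atoms that lend electrons to the metal, and neighbouring carbons with arrows are held side-on as one unit. The ligands of Rh4 at the start include cyclopentadienyl and pivalate, and the ring nitrogen N6 of the phthalazinone sits on the metal as well. The pyridine ring that carries C5 hangs on the carbon beside N6, and the new bond to Rh4 closes a five-membered ring. The drawing omits it, but at the start C5 is in contact with Rh4. In kind, the step is a metalation of an aromatic carbon by rhodium, with the proton passed to a bound carboxylate. The complex carries one positive charge overall, and the counterion was left out. Both energies and geometries come from a neural network potential named OrbMol v2. The start is the form with one carboxylate arm free, and the cost of getting there from the chelate is not counted.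

The forecast, made with the drawing, the kind of step and a note on the starting form before it and no number, took the unsubstituted cyclopentadienyl ring to leave the cationic rhodium centre open and rather electrophilic. It reasoned that N6 anchored the substrate and held C5 against Rh4, with the free oxygen O2 of the pivalate placed to take H5 through a six-membered arrangement, and it judged the start largely preorganised, the costly opening of the chelate and the side-on contact already paid, which left only a modest barrier. It saw C5 on an electron-poor pyridine, with an acidic hydrogen and the promise of a strong bond from rhodium to the aryl carbon, and it thought these favoured a fairly early, synchronous saddle point. It pictured that saddle point with the bond from Rh4 to C5 almost made and the hydrogen roughly shared between C5 and O2. It mistakenly placed the butyl group far from the metal, though that group sits on the nitrogen next to the rhodium-bound N6, and it allowed only a little strain from twisting between the two rings. For the end it pictured the neutral acid held through its carbonyl oxygen, and it reasoned that losing the anionic oxygen donor offset the gain from the new bond to carbon, leaving the step slightly downhill.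

We turn to the geometries. At the transition state Rh4-C5 stands at 2.23 Å; it is 2.62 Å at the start and 2.01 Å at the end. The forecast of 2.17 Å for Rh4-C5 at the transition state proved 0.06 Å too short. C5-H5 is 1.08 Å at the start and 1.29 Å at the transition state. The forecast of 1.36 Å for C5-H5 at the saddle lay 0.07 Å too long. H5-O2 is 1.37 Å at the transition state and 0.98 Å at the end. The angle C5-H5-O2 measures 166° at the saddle. Rh4-O1 goes from 2.01 Å at the start to 2.07 Å at the saddle and to 2.14 Å at the end. The angle N6-Rh4-C5 is 77° at the saddle and 78° at the end.

OrbMol v2 aims to copy ωB97M-V/def2-TZVPD, and a small network taught at this level on similar steps corrected its electronic energies. We take up the energies on that footing. Counting starts at the starting form, with gas-phase electronic energy. The computation yields a barrier that comes to 7.4 kcal/mol. The path was followed from a single initial conformer. The forecast of 11.0 kcal/mol for the barrier lay 3.6 kcal/mol too high. Counted from the start, the final form is 13.9 kcal/mol lower. The path also carries a return barrier of 21.3 kcal/mol. The forecast of -2.0 kcal/mol for end minus start turned out 11.9 kcal/mol too high. The electronic energies contain no zero-point energy, while a hydrogen moves in this step. The earlier and later steps of the cycle were not calculated.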